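The question is how high the barrier of this step is and what its transition state looks like: `C[N:7]([Cl:4])[B-:3]1([c:6]2ccc(Cl)cc2)OCCO1>>C[N:7]([B:3]1OCCO1)[c:6]1ccc(Cl)cc1.[Cl-:4]`.

A forecaster had the structures, the bonds that change, the level and the medium in front of it, and it had no number of the calculation. As drawn, from left to right, this step is a shift of carbon from boron to nitrogen with loss of chloride.

The structures can be read directly. B3 carries four groups, namely the aryl ring through C6, the nitrogen N7 and two ring oxygens, and it bears the formal negative charge. N7 bears Cl4 and a methyl group. On the product side, C6-N7 forms, C6-B3 breaks and N7-Cl4 breaks. B3 then holds N7 and the two oxygens and has no formal charge, while chloride stands apart as a free anion.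

The forecaster reasoned that the nitrogen bearing chlorine would be electrophilic and that the boron-carbon bond of the anionic boron would be the nucleophile. It expected the ipso carbon C6 to carry the electron pair that attacks nitrogen. The para-chloro ring, slightly electron-poor in its estimate, should still migrate readily. The forecaster reasoned that chloride would be a good leaving group and that the medium would help it depart. The forecaster argued that the step should be strongly downhill because the neutral product and chloride should be much more stable than the reactant. The forecaster concluded that the transition state would be early. It reasoned that some stretching of C6-B3 and N7-Cl4 would have to precede the new bond, and it expected that stretching to give the step its barrier. The forecaster expected C6-B3 to be only slightly lengthened at the transition state, and it expected C6-N7 to remain long.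

The energies come next, and the level is ωB97M-V/def2-TZVP//B3LYP-D3(BJ)/ma-def2-SVP (with p functions on hydrogen) in a conductor-like polarizable continuum model of tetrahydrofuran, the energies are given in electronic energy with zero-point energy and a barrier is counted from the minimum at the reactant end of the path, unless something else is named; the geometries were optimised in that medium too. The calculation gives a 20.6 kcal/mol barrier above the minimum at the reactant end of the path, in electronic energy with zero-point energy at ωB97M-V/def2-TZVP//B3LYP-D3(BJ)/ma-def2-SVP (with p functions on hydrogen) in a conductor-like polarizable continuum model of tetrahydrofuran. The blind forecast of 14.0 kcal/mol for the barrier in electronic energy with zero-point energy above the minimum at the reactant end of the path at ωB97M-V/def2-TZVP//B3LYP-D3(BJ)/ma-def2-SVP (with p functions on hydrogen) in a conductor-like polarizable continuum model of tetrahydrofuran turned out 6.6 kcal/mol too low.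

The saddle point itself has a single imaginary frequency of 375i cm-1. N7-Cl4 makes up 51% of the stretching of the three forming and breaking bonds in the imaginary mode. C6-N7 makes up 41% of the stretching of the three forming and breaking bonds in the imaginary mode, and C6-B3 makes up 9% of the stretching of the three forming and breaking bonds in the imaginary mode.

Now the distances, bond by bond. The new bond ends as a C6-N7 distance of 1.41 Å at the product end of the path, and the optimised saddle point has a C6-N7 distance of 2.18 Å at the transition state. The forecast of 2.10 Å for C6-N7 turned out 0.08 Å too short, which counts as a hit.

The bond to boron starts from a C6-B3 distance of 1.64 Å at the reactant end of the path and reaches a C6-B3 distance of 1.73 Å at the transition state. The forecast of 1.74 Å for C6-B3 turned out 0.01 Å too long, which counts as a hit.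

The bond to the leaving atom goes from an N7-Cl4 distance of 1.82 Å at the reactant end of the path to an N7-Cl4 distance of 2.41 Å at the transition state.

Charges and bond orders describe the same structure in another way, and the charges are IAO charges and the bond orders are of Wiberg's kind, in the IAO basis, at B3LYP-D3(BJ)/ma-def2-SVP (with p functions on hydrogen). On the leaving atom the charge goes from -0.13 e on Cl4 at the reactant end of the path to -0.65 e on Cl4 at the transition state. The nitrogen goes from -0.35 e on N7 at the reactant end of the path to -0.21 e on N7 at the transition state.

The saddle point has a bond order of 0.27 for C6-N7, a bond order of 0.62 for C6-B3 and a bond order of 0.38 for N7-Cl4. What remains is how far each bond has come and in what sequence. Along the path the bonds change in one stage. Along the path N7-Cl4 changes before C6-N7. The structure shows a synchronicity of 0.69 at the transition state. C6-N7 has covered 23% of the way to its product bond order at the transition state, and C6-B3 has covered 27% of the way to its product bond order. N7-Cl4 has covered 59% of the way to its product bond order. Across the whole set, the three forming and breaking bonds have made 36% of their change in bond order on average. On the position of the saddle point along the path, the blind forecast that the transition state would be early holds: the saddle point is early.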